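Start at the reactant end of the path, and let me write the whole step out for you: `CC(C)(C)C[C@@:1]1([Cl:3])[N:4]=[N:8]1>>CC(C)(C)C[C:1][Cl:3].[N:4]#[N:8]`. The step drawn here, read from left to right, is a loss of dinitrogen from a diazirine to a carbene.

Take the left side first. You have a ring of three atoms in it. Its members are C1, N4 and N8, and N4 and N8 are joined by a double bond. C1 is the one carbon of that ring. Outside the ring C1 carries Cl3 and a methylene group, and that methylene group bears a tert-butyl group.

Now the right side. You see two species there. One is dinitrogen, with N4 and N8 drawn joined by a triple bond. The other holds C1, Cl3, the methylene group and the tert-butyl group, and C1 in it has two bonds, one to Cl3 and one to the methylene carbon.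

Read the two sides against each other and you can name what must happen. C1-N4 breaks, and C1-N8 breaks in the same step. The bond from C1 to Cl3 is drawn single on both sides, and the tert-butyl group is drawn alike on both sides. Those two breaking bonds are the ones to keep your eye on as you walk along the path.

Two conventions come in now. Unless something else is named, an energy here is an electronic energy at B3LYP-D3(BJ)/def2-SVP in the gas phase, and a barrier is counted from the minimum at the reactant end of the path. Also, by bond order is meant the Wiberg bond order in the IAO basis.

Where do C1-N4 and C1-N8 stand near the start of the stretch? At 4% of the stretch of the path in which the bonds change the electronic energy at B3LYP-D3(BJ)/def2-SVP in the gas phase is 17.9 kcal/mol above the minimum at the reactant end of the path, with C1-N4 at 1.52 Å (bond order 0.93), C1-N8 at 1.67 Å (0.85).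

Where does the transition state lie? The transition state comes at 34% of the stretch of the path in which the bonds change.

How high does that saddle stand? The calculation puts it at a barrier of 35.2 kcal/mol in electronic energy above the minimum at the reactant end of the path at B3LYP-D3(BJ)/def2-SVP in the gas phase. Beside that stands a barrier of 35.0 kcal/mol in electronic energy above the minimum at the reactant end of the path at ωB97M-V/def2-TZVP//B3LYP-D3(BJ)/def2-SVP in the gas phase.

How much of the change in the two breaking bonds is done at that saddle? The two breaking bonds have made 42% of their change in bond order at the transition state, on average: by that measure (under 40% early, over 60% late) it is central; where it lies on the way, in per cent of the stretch, is another measure. Along the path the bonds change in one stage.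

And past the saddle, where do C1-N4 and C1-N8 stand? At 77% of the stretch of the path in which the bonds change the electronic energy at B3LYP-D3(BJ)/def2-SVP in the gas phase is 23.0 kcal/mol above the minimum at the reactant end of the path, with C1-N4 at 2.29 Å (bond order 0.14), C1-N8 at 2.56 Å (0.10). The point at 77% of that stretch is not the path's end: its energy stands 11.7 kcal/mol above the minimum at the product end of the path. The step as a whole carries an 11.3 kcal/mol reaction energy in electronic energy between the minima at the two ends of the path at B3LYP-D3(BJ)/def2-SVP in the gas phase. On the same geometries the more reliable ωB97M-V/def2-TZVP gives this step a reaction energy of +5.3 kcal/mol.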